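Each reacting atom in `CC/[CH:2]=[N+:4](/C)[CH2-:3].c1ccc([C:9]#[CH:6])nc1>>CC[C@@H:2]1[N:4](C)[CH2:3][C:9](c2ccccn2)=[CH:6]1` can be read for what it carries. On the left-hand partner, C2 bears an ethyl group and one hydrogen and is drawn double-bonded to N4. N4 bears a methyl group and the formal positive charge, and its third neighbour is C3, a methylene end that holds the formal negative charge. The other partner is an alkyne whose two carbons differ: C6 bears one hydrogen, whereas C9 bears a pyridine ring, joined through the ring carbon next to the ring nitrogen. The ethyl group, the methyl group and the pyridine ring stand on the same atoms in the drawn product. There C2 is bonded to C6 and C3 to C9, and the atoms C2, N4, C3, C9 and C6 make up a five-membered ring. C2-C6 and C3-C9 are the two new bonds. C2-N4 drops to a single bond, and the triple bond C6-C9 of the alkyne is drawn as the double bond of the ring. N4 carries no formal charge in the product, and C2 has become a stereocentre.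

As drawn, from left to right, this step is a 1,3-dipolar cycloaddition of an azomethine ylide to an alkyne.

Two conventions apply to everything that comes next. The setting, unless another is named: electronic energy, B3LYP-D3(BJ)/def2-SVP, the gas phase, with a barrier measured from the complex of the two partners. By bond order is meant the Wiberg bond order in the IAO basis, by charge the IAO charge.

The drawn structures say which bonds change; they leave open where on the path the highest point stands, how high it stands and in what sequence C2-C6 and C3-C9 change. Where does the transition state lie? The transition state comes at 20% of the stretch of the path in which the bonds change. Judged by how far the bond changes have come at the transition state, 16% on average (under 40% early, over 60% late), the transition state is early; the per cent of the stretch says where it lies on the way, which is another measure. How high does the transition state stand above the complex of the two partners? The calculation finds a 2.6 kcal/mol barrier above the complex of the two partners, in electronic energy at B3LYP-D3(BJ)/def2-SVP in the gas phase. Beside it stands a 4.3 kcal/mol barrier above the complex of the two partners, in electronic energy at ωB97M-V/def2-TZVP//B3LYP-D3(BJ)/def2-SVP in the gas phase.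

The atoms to look at on the way are C2 and C6, and C3 and C9. Once 26% of the stretch of the path in which the bonds change lies behind, the electronic energy at B3LYP-D3(BJ)/def2-SVP in the gas phase has come to 2.5 kcal/mol above the complex of the two partners; C2-C6 measures 2.28 Å (bond order 0.31), C3-C9 measures 2.66 Å (0.17). Do the two bonds C2-C6 and C3-C9 change together or one after the other? Along the path C2-C6 changes before C3-C9. C2-C6 is half changed at 39% of the stretch of the path in which the bonds change, and C3-C9 is half changed at 59% of that stretch. Along the path the bonds change in one stage.

C2, C6, C3 and C9 are the atoms to look at once more. Once 99% of the stretch of the path in which the bonds change lies behind, the electronic energy at B3LYP-D3(BJ)/def2-SVP in the gas phase has come to 59.2 kcal/mol below the complex of the two partners; C2-C6 measures 1.55 Å (bond order 0.97), C3-C9 measures 1.55 Å (0.95). The point at 99% of that stretch is not the path's end: its energy stands 20.6 kcal/mol above the minimum at the product end of the path. The step has a reaction energy that comes to -79.8 kcal/mol between the minima at the two ends of the path, in electronic energy at B3LYP-D3(BJ)/def2-SVP in the gas phase.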